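Start with the ring of reacting atoms, and read it off the step as drawn: `CC(=O)/[CH:8]=[N+:7](/C)[O-:1].C1CC1[N:3]=[CH2:9]>>CC(=O)[C@H:8]1[N:7](C)[O:1][N:3](C2CC2)[CH2:9]1`. At the saddle point these atoms form a ring of five: O1, N7, C8, C9 and N3. What do you see in the two molecules on the left? In the first, N7 carries a formal plus charge and O1 a formal minus charge, and C8, double-bonded to N7, bears the carbonyl group. In the second, C9 is a methylene end, double-bonded to N3, and N3 bears the cyclopropyl group. Which bonds have to form? Two of them: C8-C9 and O1-N3. On the way to the product, C8-N7 drops to a single bond, and C9-N3 drops to a single bond. In the product you find C8, N7, O1, N3 and C9 closed into a ring. The step drawn here, read from left to right, is a 1,3-dipolar cycloaddition of a nitrone to an imine. This way round is one of two ways in which these two partners could add; calculation alone does not settle which way such partners take in an experiment.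

The cyclopropyl group on N3 points away from N7, the dipole's middle atom, at the saddle point: an exo arrangement. You have that saddle point, with the minima on both sides, as optimised at B3LYP-D3(BJ)/def2-SVP. Every other level in this case is a single point on those geometries. That leaves two questions open for you. How high is the barrier at each level? And what does the reaction energy come to at each level? Here the level is B3LYP-D3(BJ)/def2-SVP in the gas phase, energies are told in electronic energy and a barrier is measured from the separated molecules, save where something else is named.

Begin with the shifts, and take the levels one functional after another, one basis set after another: M06-2X/6-311+G(d,p), M06-2X/6-31G(d), then ωB97X-D/def2-SVP. What does the step to the opening level of that list do to the barrier? In the calculation, with B3LYP-D3(BJ)/def2-SVP as the reference, M06-2X/6-311+G(d,p)//B3LYP-D3(BJ)/def2-SVP gives a barrier, counted from the separated molecules, that is 4.4 kcal/mol higher, in electronic energy in the gas phase. And with the same saddle point at the next level? On this single point, with B3LYP-D3(BJ)/def2-SVP as the reference, M06-2X/6-31G(d)//B3LYP-D3(BJ)/def2-SVP gives a barrier, counted from the separated molecules, that is 2.0 kcal/mol higher, in electronic energy in the gas phase. One level remains for you. Computed as a single point as well, with B3LYP-D3(BJ)/def2-SVP as the reference, ωB97X-D/def2-SVP//B3LYP-D3(BJ)/def2-SVP gives a barrier, counted from the separated molecules, that is 1.1 kcal/mol higher, in electronic energy in the gas phase.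

Now for the barriers themselves, in the same order. Your reference is a barrier of 17.0 kcal/mol above the separated molecules, in electronic energy at B3LYP-D3(BJ)/def2-SVP in the gas phase. The opening single point yields a barrier of 21.4 kcal/mol above the separated molecules, in electronic energy at M06-2X/6-311+G(d,p)//B3LYP-D3(BJ)/def2-SVP in the gas phase. Then comes a barrier of 19.0 kcal/mol above the separated molecules, in electronic energy at M06-2X/6-31G(d)//B3LYP-D3(BJ)/def2-SVP in the gas phase. The remaining single point gives a barrier of 18.1 kcal/mol above the separated molecules, in electronic energy at ωB97X-D/def2-SVP//B3LYP-D3(BJ)/def2-SVP in the gas phase.

What about the two ends of the step, the separate molecules on the left and the closed ring on the right? Take the levels in the same order once again. The reference gives a 4.5 kcal/mol reaction energy between the separate, relaxed molecules of the two sides, in electronic energy at B3LYP-D3(BJ)/def2-SVP in the gas phase. The opening single point yields a -0.2 kcal/mol reaction energy between the separate, relaxed molecules of the two sides, in electronic energy at M06-2X/6-311+G(d,p)//B3LYP-D3(BJ)/def2-SVP in the gas phase. Then comes a -4.7 kcal/mol reaction energy between the separate, relaxed molecules of the two sides, in electronic energy at M06-2X/6-31G(d)//B3LYP-D3(BJ)/def2-SVP in the gas phase. The remaining single point gives a -2.2 kcal/mol reaction energy between the separate, relaxed molecules of the two sides, in electronic energy at ωB97X-D/def2-SVP//B3LYP-D3(BJ)/def2-SVP in the gas phase.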